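`N=[C:5]=[N:1][NH:9][CH2:8][CH2:3]O`

Start with the bonds, class. C3-C5 forms and C3-C8 breaks. Those are the two events you can read straight off the drawing of `N=[C:5]=[N:1][NH:9][CH2:8][CH2:3]O>>[H]/N=[C:5](\[N:1]=[NH+:9]/[CH2-:8])[CH2:3]O`.

Look at the reactant `N=[C:5]=[N:1][NH:9][CH2:8][CH2:3]O`. C3 is the methylene carbon that carries the hydroxyl group, and it is attached to C8, which in turn hangs on N9. C5 is the central carbon of the cumulated chain, held between N1 and a terminal nitrogen. What does the step do to C3? It leaves C8 and ends up on C5, taking its hydroxyl group along. In the product `[H]/N=[C:5](\[N:1]=[NH+:9]/[CH2-:8])[CH2:3]O` the atom C8 is drawn as a terminal methylene end with a negative formal charge, N9 next to it is drawn with a positive one, and C5 now has three neighbours.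

Where do the geometries come from? The saddle point and the two minima beside it were optimised at B3LYP-D3(BJ)/def2-SVP, and each of the other levels is a single point on those structures. You now have two questions in front of you. How high is the barrier for moving a carbon group from C8 to C5? And what does each change of level do to that number?

Before any energy, fix the convention: what follows is electronic energy at B3LYP-D3(BJ)/def2-SVP in the gas phase wherever nothing else is named, with each barrier counted from the minimum at the reactant end of the path.

Take the shifts one level at a time, beginning with the nearest relative by name. For that level, going from B3LYP-D3(BJ)/def2-SVP to B3LYP/def2-SVP//B3LYP-D3(BJ)/def2-SVP, in electronic energy in the gas phase, raises the barrier, counted from the minimum at the reactant end of the path, by 1.5 kcal/mol. Next in line, going from B3LYP-D3(BJ)/def2-SVP to M06-2X/def2-TZVP//B3LYP-D3(BJ)/def2-SVP, in electronic energy in the gas phase, raises the barrier, counted from the minimum at the reactant end of the path, by 3.6 kcal/mol. For the remaining level, going from B3LYP-D3(BJ)/def2-SVP to ωB97M-V/def2-TZVP//B3LYP-D3(BJ)/def2-SVP, in electronic energy in the gas phase, raises the barrier, counted from the minimum at the reactant end of the path, by 2.8 kcal/mol.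

Now the barriers themselves, in the same order of levels. The geometry's own level has a 59.9 kcal/mol barrier in electronic energy above the minimum at the reactant end of the path at B3LYP-D3(BJ)/def2-SVP in the gas phase. Then you meet a 61.4 kcal/mol barrier in electronic energy above the minimum at the reactant end of the path at B3LYP/def2-SVP//B3LYP-D3(BJ)/def2-SVP in the gas phase. After it stands a 63.4 kcal/mol barrier in electronic energy above the minimum at the reactant end of the path at M06-2X/def2-TZVP//B3LYP-D3(BJ)/def2-SVP in the gas phase. The list closes with a 62.6 kcal/mol barrier in electronic energy above the minimum at the reactant end of the path at ωB97M-V/def2-TZVP//B3LYP-D3(BJ)/def2-SVP in the gas phase.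

And where does the product minimum lie? At the geometry's own level the calculation finds a reaction energy of 14.7 kcal/mol in electronic energy between the minima at the two ends of the path at B3LYP-D3(BJ)/def2-SVP in the gas phase. The single points supply a reaction energy of 15.2 kcal/mol in electronic energy between the minima at the two ends of the path at B3LYP/def2-SVP//B3LYP-D3(BJ)/def2-SVP in the gas phase. They go on with a reaction energy of 17.7 kcal/mol in electronic energy between the minima at the two ends of the path at M06-2X/def2-TZVP//B3LYP-D3(BJ)/def2-SVP in the gas phase. Their final entry is a reaction energy of 17.4 kcal/mol in electronic energy between the minima at the two ends of the path at ωB97M-V/def2-TZVP//B3LYP-D3(BJ)/def2-SVP in the gas phase.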